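`CC/[CH:2]=[CH:4]/[CH2:5][O:9][C:7](C)=[CH2:8]`

A: Take the ring of atoms in which the bonds change: C2, C4, C5, O9, C7 and C8. In the reactant `CC/[CH:2]=[CH:4]/[CH2:5][O:9][C:7](C)=[CH2:8]` these six are an open chain, with C2 at one end and C8 at the other.
B: Which bonds change as drawn?
A: C8-C2 forms and O9-C5 breaks. C7-O9 rises to a double bond, and so does C5-C4. C8-C7 drops to a single bond, and C4-C2 does likewise. The product is `CC[C@@H:2]([CH2:8][C:7](C)=[O:9])[CH:4]=[CH2:5]`, a ketone with a vinyl group on C2.
B: And the shape at the saddle point?
A: The reacting atoms form a ring of six atoms there, a chair. The saddle point and the minima on both sides were optimised at B3LYP-D3(BJ)/def2-SVP; every other level is a single point on those geometries.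
B: Then two things are open. How high is the barrier, and what does each of the other levels do to it? State the convention before any number.
A: Here it is: unless something else is named, an energy here is an electronic energy at B3LYP-D3(BJ)/def2-SVP in the gas phase, and a barrier is counted from the reactant at its lowest located minimum.
B: Shifts before barriers, please, level by level.
A: In the calculation, going from B3LYP-D3(BJ)/def2-SVP to M06-2X/def2-TZVP//B3LYP-D3(BJ)/def2-SVP, in electronic energy in the gas phase, raises the barrier, counted from the reactant at its lowest located minimum, by 6.3 kcal/mol.
B: Next level?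
A: Going from B3LYP-D3(BJ)/def2-SVP to ωB97M-V/def2-TZVP//B3LYP-D3(BJ)/def2-SVP, in electronic energy in the gas phase, raises the barrier, counted from the reactant at its lowest located minimum, by 5.2 kcal/mol.
B: Then the two levels that share a functional name and carry different basis sets.
A: With the basis set of the geometry kept, going from B3LYP-D3(BJ)/def2-SVP to ωB97X-D/def2-SVP//B3LYP-D3(BJ)/def2-SVP, in electronic energy in the gas phase, raises the barrier, counted from the reactant at its lowest located minimum, by 6.4 kcal/mol. For its partner, going from B3LYP-D3(BJ)/def2-SVP to ωB97X-D/def2-TZVP//B3LYP-D3(BJ)/def2-SVP, in electronic energy in the gas phase, raises the barrier, counted from the reactant at its lowest located minimum, by 5.5 kcal/mol.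
B: Now the barriers themselves, in the same order of levels.
A: For this chair saddle point, the barrier in electronic energy above the reactant at its lowest located minimum in the gas phase, always with the saddle point and the minima on both sides as optimised at B3LYP-D3(BJ)/def2-SVP, comes to 27.0 kcal/mol at B3LYP-D3(BJ)/def2-SVP, 33.3 kcal/mol at M06-2X/def2-TZVP, 32.3 kcal/mol at ωB97M-V/def2-TZVP, 33.5 kcal/mol at ωB97X-D/def2-SVP and 32.5 kcal/mol at ωB97X-D/def2-TZVP.
B: What about the reaction energy?
A: The geometry's own level yields a reaction energy in electronic energy between the separate, relaxed molecules of the two sides at B3LYP-D3(BJ)/def2-SVP in the gas phase that comes to -17.8 kcal/mol. Single points come next, with a reaction energy in electronic energy between the separate, relaxed molecules of the two sides at M06-2X/def2-TZVP//B3LYP-D3(BJ)/def2-SVP in the gas phase that comes to -15.9 kcal/mol, then a reaction energy in electronic energy between the separate, relaxed molecules of the two sides at ωB97M-V/def2-TZVP//B3LYP-D3(BJ)/def2-SVP in the gas phase that comes to -18.7 kcal/mol.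
B: And the remaining pair?
A: They return a reaction energy in electronic energy between the separate, relaxed molecules of the two sides at ωB97X-D/def2-SVP//B3LYP-D3(BJ)/def2-SVP in the gas phase that comes to -19.9 kcal/mol and a reaction energy in electronic energy between the separate, relaxed molecules of the two sides at ωB97X-D/def2-TZVP//B3LYP-D3(BJ)/def2-SVP in the gas phase that comes to -19.2 kcal/mol.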